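`O=[C:4]=[C:8](F)F.FC(F)(F)[C:6]#[CH:5]`

The position that varies in this series is C8, the outer carbon of a cumulated carbon-carbon-oxygen chain, and four groups are tried there: fluoro, cyanomethyl, acetoxymethyl and trifluoromethoxy, each present twice on that carbon. The partner stays the same throughout: `[CH:5]#[C:6]C(F)(F)F`, an alkyne with a trifluoromethyl group on C6 and a hydrogen on C5. The fluoro member, as drawn, runs `O=[C:4]=[C:8](F)F.FC(F)(F)[C:6]#[CH:5]>>O=[C:4]1[C:8](F)(F)[C:6](C(F)(F)F)=[CH:5]1`. The other three members replace `O=C=C(F)F` by `N#CCC(=C=O)CC#N`, `CC(=O)OCC(=C=O)COC(C)=O` and `O=C=C(OC(F)(F)F)OC(F)(F)F`, and the reaction stays the same in kind.

All four members share the same bond changes. Two bonds form, C8-C6 and C4-C5, and C8-C4 drops to a single bond. The product of every member holds a four-membered carbon ring that bears a ketone oxygen and one ring double bond. The triple bond of the partner ends as that ring double bond. In the product, the carbon with the trifluoromethyl group is bonded to C8, and the carbon with the hydrogen is bonded to the carbonyl carbon C4.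

What differs sits directly on C8, one of the carbons that takes up a new bond. The four ring carbons themselves stay the same from member to member. As drawn, the members fall into two groups by the atom bound to C8. In the fluoro and trifluoromethoxy members that atom is a heteroatom, fluorine in the one and oxygen in the other. In the cyanomethyl and acetoxymethyl members it is a methylene carbon, and the cyano group or the acetoxy group hangs on that methylene, one atom away from C8.

How high is the barrier to closing this ring in each member, and does the grouping by the atom on C8 show in it? Unless the sentence names something else, read every energy as electronic energy at ωB97M-V/def2-TZVP on geometries from B3LYP-D3(BJ)/def2-SVP in the gas phase and every barrier as measured from the separated molecules. For the ring closure, the calculation places the members in rising order of the barrier in electronic energy above the separated molecules at ωB97M-V/def2-TZVP//B3LYP-D3(BJ)/def2-SVP in the gas phase: the fluoro member, 13.8 kcal/mol; the trifluoromethoxy member, 21.9 kcal/mol; the cyanomethyl member, 32.7 kcal/mol, and the acetoxymethyl member, 32.8 kcal/mol, about the same. The computed span is a range of 19.0 kcal/mol between the lowest and the highest value of the barrier in electronic energy above the separated molecules at ωB97M-V/def2-TZVP//B3LYP-D3(BJ)/def2-SVP in the gas phase in the series.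

The first quantity to set beside these barriers is the energy of the overall change. In rising order of the reaction energy in electronic energy between the separate, relaxed molecules of the two sides at ωB97M-V/def2-TZVP//B3LYP-D3(BJ)/def2-SVP in the gas phase: the fluoro member, -73.0 kcal/mol; the trifluoromethoxy member, -58.5 kcal/mol; the cyanomethyl member, -48.3 kcal/mol; the acetoxymethyl member, -45.7 kcal/mol. Does the reaction energy go along with the barrier here? Among the four members, in every pair that differs in both, the lower barrier in electronic energy above the separated molecules at ωB97M-V/def2-TZVP//B3LYP-D3(BJ)/def2-SVP in the gas phase goes with the lower reaction energy between the separate, relaxed molecules of the two sides.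

By bond order is meant the Wiberg bond order in the IAO basis, at B3LYP-D3(BJ)/def2-SVP. With that meaning fixed, the transition state can be read bond by bond. How far has C4-C5 come in each member? In rising order of the share of its change in bond order that C4-C5 has made at the transition state: the fluoro member, 35%; the trifluoromethoxy member, 52%; the cyanomethyl member, 58%; the acetoxymethyl member, 65%. Does that share go along with the barrier here?

Among the four members, in every pair that differs in both, the lower barrier in electronic energy above the separated molecules at ωB97M-V/def2-TZVP//B3LYP-D3(BJ)/def2-SVP in the gas phase goes with the smaller share of its change in bond order that C4-C5 has made at the transition state.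

The other new bond is C8-C6. Here C8-C6 has covered 11% of the way to its product bond order at the transition state of the fluoro member, and C8-C6 has covered 20% of the way to its product bond order at the transition state of the cyanomethyl member. Likewise C8-C6 has covered 24% of the way to its product bond order at the transition state of the acetoxymethyl member, while C8-C6 has covered 16% of the way to its product bond order at the transition state of the trifluoromethoxy member.

How do the two new bonds stand against each other within a single member? At the transition state of the fluoro member, C8-C6 is less advanced than C4-C5, and C4-C5 is further along than C8-C6 at the transition state of the cyanomethyl member. In the same way, at the transition state of the acetoxymethyl member, C4-C5 is further along than C8-C6, and at the transition state of the trifluoromethoxy member, C8-C6 is less advanced than C4-C5.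

How evenly do the two bonds change in each case? The optimised structures give a synchronicity of 0.48 at the transition state of the fluoro member and a synchronicity of 0.52 at the transition state of the cyanomethyl member. Next come a synchronicity of 0.54 at the transition state of the acetoxymethyl member and a synchronicity of 0.47 at the transition state of the trifluoromethoxy member.

Where, finally, does each saddle point stand on the way from the separated molecules to the ring? The transition state of the fluoro member is early, and the transition state of the cyanomethyl member is early. By the same measure, the transition state of the acetoxymethyl member is central, and the transition state of the trifluoromethoxy member is early.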